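The chain of three nitrogens in `CC(=O)[N-:4]/[N+:7](C)=[N:1]/C` runs N4, N7, N1. N4 bears the acetyl group and carries the formal negative charge. N7, the central atom, bears a methyl group and the formal positive charge, and N1 bears a second methyl group. The partner `c1coc([C:5]#[CH:2])c1` is a terminal alkyne: C5 bears the furyl ring, attached at the ring carbon next to oxygen, and C2 bears a hydrogen.

Each end of the chain has to bond to one carbon of the triple bond, and the product is a ring of five atoms. That allows two orientations across the same triple bond. In path 1, N1-C2 and N4-C5 form. In path 2, N1-C5 and N4-C2 form. Path 1 leads to `CC(=O)[N:4]1[C:5](c2ccco2)=[CH:2][N:1](C)[N:7]1C`, with N4 joined to the furyl-bearing carbon C5 and N1 joined to C2. Path 2 leads to `CC(=O)[N:4]1[CH:2]=[C:5](c2ccco2)[N:1](C)[N:7]1C`, with N1 joined to C5 and N4 joined to C2. In both paths N1-N7 drops to a single bond, and the triple bond C2-C5 becomes a double bond.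

The forecaster reasoned that the acetyl group would pull electron density out of N4 into the carbonyl. It reasoned that N1 would then be the nucleophilic end. The forecaster thought that C2 should be the electrophilic site of the alkyne. It reasoned that attack at C2 would place the developing negative charge on C5, where the furyl ring could delocalize it. Attack at C5 should instead put that charge on a bare terminal carbon. The forecaster reasoned that path 1 would pair the nucleophilic end with the electrophilic carbon. The forecaster expected a price for this, since N4 with its acetyl group would have to close onto C5 with its furyl ring. It judged that this penalty would be outweighed by the electronic pairing. The forecaster expected that path 1 would have the lower barrier. It also guessed the size of the gap.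

What follows is electronic energy at ωB97M-V/def2-TZVP on geometries from B3LYP-D3(BJ)/def2-SVP in the gas phase wherever nothing else is named, with each barrier counted from the separated molecules. The blind forecast that path 1 would have the lower barrier holds: the barrier in electronic energy above the separated molecules at ωB97M-V/def2-TZVP//B3LYP-D3(BJ)/def2-SVP in the gas phase on path 1, 10.9 kcal/mol, is lower than that on path 2, 13.0 kcal/mol. As for the size of the gap, the blind forecast of 2.0 kcal/mol for the gap by which path 1 would lie below the other, both barriers taken in electronic energy above the separated molecules at ωB97M-V/def2-TZVP//B3LYP-D3(BJ)/def2-SVP in the gas phase, came out 0.1 kcal/mol too small, which counts as a hit.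

The account now moves to the transition states. At the saddle point of path 1 the reacting atoms form a ring of five atoms. Two distances describe each structure, one for each forming bond. In path 1, N4-C5 at the transition state of path 1, 2.37 Å, is longer than N1-C2, 2.02 Å. Path 2 pairs the atoms the other way round, and N4-C2 at the transition state of path 2, 2.00 Å, is shorter than N1-C5, 2.35 Å.

For the progress of the bonds, by bond order is meant the Wiberg bond order in the IAO basis, at B3LYP-D3(BJ)/def2-SVP. The transition state is early in both paths. Set side by side, the two paths are about the same in the mean share of their change in bond order that the two forming bonds have made and the synchronicity, all at the transition state.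

With the saddle points compared, the energies return. Path 1 is favoured over path 2, of the paths computed, and the barrier in electronic energy above the separated molecules at ωB97M-V/def2-TZVP//B3LYP-D3(BJ)/def2-SVP in the gas phase of path 2 lies 2.1 kcal/mol above that of path 1. Turning from the saddle points to the two rings themselves, the reaction energy in electronic energy between the separate, relaxed molecules of the two sides at ωB97M-V/def2-TZVP//B3LYP-D3(BJ)/def2-SVP in the gas phase on path 2, -67.9 kcal/mol, is lower than that on path 1, -65.0 kcal/mol. With the method of the geometries themselves, the barrier in electronic energy above the separated molecules at B3LYP-D3(BJ)/def2-SVP in the gas phase on path 1, 4.9 kcal/mol, is lower than that on path 2, 6.0 kcal/mol.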